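`CCO[C:1](=[CH2:2])[CH2:7][O:3][S@:4](=O)c1ccccc1`

When an ethoxy group on C1 is exchanged for a 2-furyl group, what happens to the bond that forms and the bond that breaks?

Start with what is drawn. The ethoxy member runs as `CCO[C:1](=[CH2:2])[CH2:7][O:3][S@:4](=O)c1ccccc1>>CCO[C:1]([CH2:2][S:4](=O)(c1ccccc1)=[O:3])=[CH2:7]`, and the 2-furyl member as `O=[S@@:4](c1ccccc1)[O:3][CH2:7][C:1](c1ccco1)=[CH2:2]>>O=[S:4](c1ccccc1)([CH2:2][C:1](c1ccco1)=[CH2:7])=[O:3]`. In each, C2-S4 forms and C7-O3 breaks. C1-C7 rises to a double bond, C2-C1 drops to a single bond, and O3-S4 rises to a double bond. At the transition state the reacting atoms form a ring of five atoms: C1, C2, S4, O3 and C7.

The members differ in the group on C1 alone. C1 keeps its three neighbours throughout, and it stands next to both carbons that change partners: C2 gains the bond to S4, and C7 loses the bond to O3.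

A sceptic wants three things settled here. Does the barrier move at all, and in which direction? Do the two saddle points differ in the forming bond, the breaking bond, or both? And does anything at those saddle points go along with the barrier?

The barrier comes first, and it needs a convention: here the level is ωB97M-V/def2-TZVP//B3LYP-D3(BJ)/def2-SVP in the gas phase, energies are told in electronic energy and a barrier is measured from the reactant at its lowest located minimum, save where something else is named. In the calculation, from the ethoxy member to the 2-furyl member the barrier in electronic energy above the reactant at its lowest located minimum at ωB97M-V/def2-TZVP//B3LYP-D3(BJ)/def2-SVP in the gas phase goes down by 4.0 kcal/mol, from 43.5 kcal/mol to 39.5 kcal/mol.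

An energy alone names no bond, so the two transition states have to be read bond by bond. For that reading, bond orders are Wiberg bond orders in the IAO basis and charges are IAO charges, at B3LYP-D3(BJ)/def2-SVP. Where on the path does each saddle point stand? The transition state is central in both members. Which bond has travelled further in each member? At the transition state of the ethoxy member, C7-O3 is further along than C2-S4, and C7-O3 is further along than C2-S4 at the transition state of the 2-furyl member.

Those statements compare bonds inside one structure, and the members still have to be laid side by side. Now the forming bond: what length does it have in each saddle point? In the optimised structures, C2-S4 at the transition state of the ethoxy member, 2.58 Å, is longer than that bond at the transition state of the 2-furyl member, 2.49 Å. And how stretched is the breaking bond? Here the calculation finds that C7-O3 at the transition state of the 2-furyl member, 2.02 Å, is shorter than that bond at the transition state of the ethoxy member, 2.12 Å.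

Lengths leave the charges open. What do the two carbons carry? Computed charges say that the charge on C2 at the transition state of the ethoxy member, -0.32 e, is more negative than that at the transition state of the 2-furyl member, -0.26 e, and the charge on C7 at the transition state of the ethoxy member, -0.14 e, is more negative than that at the transition state of the 2-furyl member, -0.11 e. Does O3 tell the members apart? At that atom, the charge on O3 at the transition state of the ethoxy member, -0.75 e, and that at the transition state of the 2-furyl member, -0.74 e, are about the same.

One worry remains. Does the difference already lie in where each member ends? By the calculation, the reaction energy in electronic energy between the reactant and the product, each at its lowest located minimum at ωB97M-V/def2-TZVP//B3LYP-D3(BJ)/def2-SVP in the gas phase for the ethoxy member, -11.1 kcal/mol, and that for the 2-furyl member, -11.4 kcal/mol, are about the same.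

And the C7-O3 distance at the transition state: how does it stand beside the barrier?

In this pair the lower barrier in electronic energy above the reactant at its lowest located minimum at ωB97M-V/def2-TZVP//B3LYP-D3(BJ)/def2-SVP in the gas phase goes with the shorter C7-O3 distance at the transition state.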